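Put yourselves where the forecaster stood, with nothing but the structures on the board: `COC(=O)C[C:4]1=[CH:2][CH2:9]N(C(C)=O)[CH2:1]1>>COC(=O)C[c:4]1[cH:2][cH:9]n(C(C)=O)[cH:1]1.[H][H]`. The forecaster thought that two strong carbon-hydrogen bonds would have to stretch substantially before anything was paid back. As drawn, from left to right, this step is a loss of dihydrogen from a five-membered ring (a 1,4-elimination across the ring).

What can you read off the drawing? The ring of the reactant has five atoms. Going round it you meet C1, the nitrogen, C9, C2 and C4. C2 and C4 share the double bond, and C1 and C9 each stand between the nitrogen and one end of that double bond. H1 sits on C1 and H9 sits on C9. The nitrogen carries an acetyl group, and C4 carries a methylene group that bears the methyl ester. So C1-H1 and H9-C9 break, and H9-H1 forms. As drawn, C2-C4 drops to a single bond, while C9-C2 and C4-C1 each rise to a double bond.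

What would pay for all that stretching? The forecaster reasoned that the new bond between the hydrogens would be weak while it develops. It expected the ring's change into a pyrrole to repay the cost and bring the barrier down. The nitrogen lone pair should help too, although the acetyl group would tie it up in part. The side chain on C4 should leave the barrier nearly untouched. The forecaster judged the barrier from these points and named a single figure in free energy.

And the geometry? The forecaster reasoned that C1 and C9 have nearly equivalent surroundings. Both breaking bonds should therefore reach one and the same stretched length at the transition state. That expected length would apply to H9-C9 and C1-H1 alike. The forecaster concluded that stretching both bonds before the new bond develops would place the transition state in the middle of the path.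

Now leave the drawing and open the calculation. In it the path runs in one stage, and the saddle point carries a single imaginary frequency of 1678i cm-1.

Start on the C9 side of the ring. The optimised structure has H9-C9 at 1.11 Å at the reactant end of the path and H9-C9 at 1.52 Å at the transition state. The forecast of 1.45 Å for H9-C9 came out 0.07 Å too short, which counts as a hit.

Cross over to the C1 side, and you find C1-H1 at 1.11 Å at the reactant end of the path and C1-H1 at 1.51 Å at the transition state. The forecast of 1.45 Å for C1-H1 came out 0.06 Å too short, which counts as a hit.

What about the bond that forms? Here you have H9-H1 at 1.09 Å and H9-H1 at 0.76 Å at the product end of the path.

How far has each bond come? The bond orders are of Wiberg's kind, in the IAO basis and the charges are IAO charges, at B3LYP-D3(BJ)/def2-SVP. The three bonds that form and break stand at H9-C9 with a bond order of 0.47 at the transition state, C1-H1 with a bond order of 0.47 and H9-H1 with a bond order of 0.41. Inside the ring you read C9-C2 with a bond order of 1.24, C4-C1 with a bond order of 1.22 and C2-C4 with a bond order of 1.60. Put as progress, H9-C9 has made 49% of its change in bond order, and C1-H1 has made 49% of its change in bond order. For the partner bond, H9-H1 has made 41% of its change in bond order. The three forming and breaking bonds have made 46% of their change in bond order on average, and the calculation adds a synchronicity of 0.94 at the transition state. Along the path H9-C9 and C1-H1 change together.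

Which motion carries the imaginary mode? H9-H1 makes up 56% of the stretching of the three forming and breaking bonds in the imaginary mode, while H9-C9 makes up 22% of the stretching of the three forming and breaking bonds in the imaginary mode, and C1-H1 makes up 22% of the stretching of the three forming and breaking bonds in the imaginary mode.

What happens to the charge on the two departing hydrogens? On one of them you see H9 with a charge of 0.13 e at the reactant end of the path and H9 with a charge of -0.01 e at the transition state. On the other you see H1 with a charge of 0.14 e at the reactant end of the path and H1 with a charge of 0.00 e at the transition state.

Where on the path does all of this put the saddle point? The blind forecast that the transition state would be central holds: this is a central transition state.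

That leaves the energies, so you need to know how they are counted. Here the level is ωB97M-V/def2-TZVP//B3LYP-D3(BJ)/def2-SVP in the gas phase, energies are told in free energy (harmonic, 1 atm) and a barrier is measured from the reactant at its lowest located minimum, save where something else is named. For the whole step, from one side of the arrow to the other, the calculation reports a reaction energy of 3.2 kcal/mol between the separate, relaxed molecules of the two sides, in free energy (harmonic, 1 atm) at ωB97M-V/def2-TZVP//B3LYP-D3(BJ)/def2-SVP in the gas phase.

Does a continuum around the molecule matter for the climb? Going from the gas phase to the SMD (solvation model based on density) continuum model of acetonitrile at B3LYP-D3(BJ)/def2-SVP, in electronic energy, moves the barrier, counted from the reactant at its lowest located minimum, by 0.4 kcal/mol: the two values count as about the same. The companion case reads the same way: going from the gas phase to the SMD (solvation model based on density) continuum model of toluene at B3LYP-D3(BJ)/def2-SVP, in electronic energy, moves the barrier, counted from the reactant at its lowest located minimum, by 0.3 kcal/mol: the two values count as about the same.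

Now the height of the climb itself, the last question on the board. One set of structures, the saddle point and the minima on both sides as optimised at B3LYP-D3(BJ)/def2-SVP, gives a barrier in free energy (harmonic, 1 atm) above the reactant at its lowest located minimum in the gas phase of 54.5 kcal/mol at B3LYP-D3(BJ)/def2-SVP, 57.4 kcal/mol at B3LYP-D3(BJ)/6-31G(d), 54.1 kcal/mol at PBE0-D3(BJ)/def2-TZVP, 59.1 kcal/mol at ωB97X-D/6-311+G(d,p) and 57.0 kcal/mol at ωB97M-V/def2-TZVP. The blind forecast of 40.0 kcal/mol for the barrier in free energy (harmonic, 1 atm) above the reactant at its lowest located minimum at ωB97M-V/def2-TZVP//B3LYP-D3(BJ)/def2-SVP in the gas phase came out 17.0 kcal/mol too low.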